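I start with the drawing, and I read it before I think about anything else: `Clc1cc[n:8]cc1.C[CH:9](C)[Cl:2]>>C[CH:9](C)[n+:8]1ccc(Cl)cc1.[Cl-:2]`. On the left I see a ring of six atoms with one chlorine on it. N8 is the ring nitrogen. Both ring neighbours of N8 are carbons that carry hydrogen. The ring chlorine stands opposite N8, on the far side of the ring. C9 carries two methyl groups, one hydrogen and Cl2. That is a secondary carbon. I settle that first.

Now the changes. N8-C9 forms. C9-Cl2 breaks. Two neutral molecules go in, and a ring cation and a chloride anion come out. I count no other bond that changes.

The step drawn here, read from left to right, is a Menshutkin-type alkylation of an azine at nitrogen by an alkyl halide.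

What would someone expect from these structures alone? The forecaster reasoned that the ring chlorine would pull electron density away from N8. It reasoned that the two methyl groups on C9 would get in the way of an attack from behind. It judged chloride an adequate leaving group. All of that should push the barrier up. For the reaction energy, the forecaster expected a value near thermoneutral and slightly uphill. It reasoned that a weakened nitrogen-carbon bond and the methyl groups beside it would roughly cancel the solvation gain from forming ions.

I want numbers now, and I fix the convention first. What follows is electronic energy at ωB97M-V/def2-TZVP on geometries from B3LYP-D3(BJ)/ma-def2-SVP (with p functions on hydrogen) in a conductor-like polarizable continuum model of acetonitrile wherever nothing else is named, with each barrier counted from the separated molecules; the geometries were optimised in that medium too.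

How high is the barrier? The calculation gives a 22.0 kcal/mol barrier in electronic energy above the separated molecules at ωB97M-V/def2-TZVP//B3LYP-D3(BJ)/ma-def2-SVP (with p functions on hydrogen) in a conductor-like polarizable continuum model of acetonitrile. The blind forecast of 32.0 kcal/mol for the barrier in electronic energy above the separated molecules at ωB97M-V/def2-TZVP//B3LYP-D3(BJ)/ma-def2-SVP (with p functions on hydrogen) in a conductor-like polarizable continuum model of acetonitrile lies 10.0 kcal/mol over the calculated value.

I go through the kinds of energy one at a time. Zero-point energy is the vibrational energy that a molecule keeps even in its lowest state. With that term included, I have a 21.7 kcal/mol barrier in electronic energy with zero-point energy above the separated molecules at ωB97M-V/def2-TZVP//B3LYP-D3(BJ)/ma-def2-SVP (with p functions on hydrogen) in a conductor-like polarizable continuum model of acetonitrile. Enthalpy is my next stop, and there I find a 22.3 kcal/mol barrier in enthalpy above the separated molecules at ωB97M-V/def2-TZVP//B3LYP-D3(BJ)/ma-def2-SVP (with p functions on hydrogen) in a conductor-like polarizable continuum model of acetonitrile. Free energy brings a 31.7 kcal/mol barrier in free energy (harmonic, 1 atm) above the separated molecules at ωB97M-V/def2-TZVP//B3LYP-D3(BJ)/ma-def2-SVP (with p functions on hydrogen) in a conductor-like polarizable continuum model of acetonitrile. Changing the treatment of the low modes leaves me with a 33.2 kcal/mol barrier in free energy (low modes after Grimme, 1 atm) above the separated molecules at ωB97M-V/def2-TZVP//B3LYP-D3(BJ)/ma-def2-SVP (with p functions on hydrogen) in a conductor-like polarizable continuum model of acetonitrile. The standard state is my last switch. I go back to the harmonic modes and reach a 29.8 kcal/mol barrier in free energy (harmonic, 1 M) above the separated molecules at ωB97M-V/def2-TZVP//B3LYP-D3(BJ)/ma-def2-SVP (with p functions on hydrogen) in a conductor-like polarizable continuum model of acetonitrile. With the low modes after Grimme once more, I land on a 31.3 kcal/mol barrier in free energy (low modes after Grimme, 1 M) above the separated molecules at ωB97M-V/def2-TZVP//B3LYP-D3(BJ)/ma-def2-SVP (with p functions on hydrogen) in a conductor-like polarizable continuum model of acetonitrile.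

Now I leave the geometries alone and change the method. The barrier in electronic energy above the separated molecules in a conductor-like polarizable continuum model of acetonitrile, always with the saddle point and the minima on both sides as optimised at B3LYP-D3(BJ)/ma-def2-SVP (with p functions on hydrogen), comes to 13.6 kcal/mol at B3LYP-D3(BJ)/ma-def2-SVP (with p functions on hydrogen), 17.0 kcal/mol at B3LYP-D3(BJ)/def2-TZVP, 21.2 kcal/mol at PBE0-D3(BJ)/def2-TZVP, 22.0 kcal/mol at ωB97X-D/def2-TZVP and 22.0 kcal/mol at ωB97M-V/def2-TZVP.

Where does the step lead? I take the energies of the two sides now. The calculation reports a reaction energy in electronic energy between the minima at the two ends of the path at ωB97M-V/def2-TZVP//B3LYP-D3(BJ)/ma-def2-SVP (with p functions on hydrogen) in a conductor-like polarizable continuum model of acetonitrile that comes to -14.1 kcal/mol. I also note a reaction energy in electronic energy between the minima at the two ends of the path at B3LYP-D3(BJ)/ma-def2-SVP (with p functions on hydrogen) in a conductor-like polarizable continuum model of acetonitrile that comes to -21.6 kcal/mol. I write down a reaction energy in electronic energy between the separate, relaxed molecules of the two sides at ωB97M-V/def2-TZVP//B3LYP-D3(BJ)/ma-def2-SVP (with p functions on hydrogen) in a conductor-like polarizable continuum model of acetonitrile that comes to -9.0 kcal/mol. The blind forecast of 3.0 kcal/mol for the reaction energy in electronic energy between the separate, relaxed molecules of the two sides at ωB97M-V/def2-TZVP//B3LYP-D3(BJ)/ma-def2-SVP (with p functions on hydrogen) in a conductor-like polarizable continuum model of acetonitrile lies 12.0 kcal/mol over the calculated value.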